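The groups at the reacting atoms can be read straight from the drawing: `CC(=O)[CH:7]=[N+:6]=[N-:2].C/[N:3]=[CH:8]/CCC#N>>CC(=O)[C@@H:7]1[N:6]=[N:2][N:3](C)[C@H:8]1CCC#N`. As drawn, from left to right, this step is a 1,3-dipolar cycloaddition of a diazo compound to an imine. The diazo compound is a methyl ketone: its acetyl group is bonded directly to C7, the diazo carbon, which also bears one hydrogen. From C7 the diazo group runs through N6, with its formal positive charge, to the terminal N2, with its formal negative charge. The imine carries a methyl group on its nitrogen, N3. Its carbon, C8, bears one hydrogen and a two-carbon chain that ends in a cyano group, and the methyl group and the chain are drawn on opposite sides of C8-N3. Two bonds form: the new bond C7-C8 joins the two carbons, and the new bond N2-N3 joins the two nitrogens. C7-N6 and C8-N3 each drop to a single bond. The product is a neutral five-membered ring without formal charges. C7 and C8 each bear four different groups there, and the drawing fixes the configuration at both centres. A barrier is counted from the separated molecules; nothing was optimised in a solvent model: the gas-phase geometries are kept, and the energy in such a model is computed on them as they are; one level serves throughout, B3LYP-D3(BJ)/def2-SVP, and the energies are electronic. This step has a barrier of 22.3 kcal/mol in a conductor-like polarizable continuum model of acetonitrile and one of 21.4 kcal/mol in the SMD (solvation model based on density) continuum model of acetonitrile; the shift with the change of model is -0.9 kcal/mol. Looking at all 65 counted steps of this class, the barrier shifts by a median of -0.9 kcal/mol, in eight of ten steps by -1.5 kcal/mol to -0.4 kcal/mol; this step belongs to those counted and lies within that span. Turning to a further step of this class, the barrier in the conductor-like model of acetonitrile less 0.9 kcal/mol serves as the estimate of the one in the SMD model of acetonitrile, plus or minus 0.6 kcal/mol (so far does the span reach from its median); such a margin leaves each model's own error aside; the margin of this class is larger than half of its median shift (0.6 kcal/mol against 0.9 kcal/mol): in eight of ten counted steps the barrier shifts the same way, by -1.5 kcal/mol at one end and -0.4 kcal/mol at the other. For the step at hand, 22.3 kcal/mol less 0.9 kcal/mol gives 21.4 kcal/mol, the very value computed in the SMD model of acetonitrile, to the tenth; had nothing been taken off, 0.9 kcal/mol would lie between the two.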